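On seeing the two structures, the forecaster thought of a cycloaddition in which a three-atom unit with opposite formal charges on neighbouring atoms adds across a triple bond. Partner A is `[CH2-:2]/[N+:1](C)=[CH:8]\C`, which bears N1, C2 and C8, and partner B is `C[C:5]#[C:6]Br`, which bears C5 and C6. As drawn, N1 carries the positive formal charge, C2 is a methylene end with the negative formal charge, and C8 bears one hydrogen and one methyl group. In the other molecule C5 carries a methyl group and C6 carries the bromine atom. The whole change reads `C/[N+:1]([CH2-:2])=[CH:8]/C.C[C:5]#[C:6]Br>>C[N:1]1[CH2:2][C:6](Br)=[C:5](C)[C@@H:8]1C`. C8-C5 forms and C2-C6 forms, so a ring closes. The product `C[C:5]1=[C:6](Br)[CH2:2][N:1](C)[C@H:8]1C` holds a ring of five atoms made up of N1, C2, C6, C5 and C8, with a double bond left between the two former alkyne carbons and with N1-C8 changed from a double to a single bond.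

The forecaster reasoned that a dipole of this kind would be rich in electrons and would have a narrow frontier gap. It reasoned that an alkyne without strong activation should therefore still be within reach. The bromine atom was expected to pull the empty level of the alkyne down and so to help. The two methyl groups were expected to work the other way, and their approach toward each other was expected to add to the cost. From this balance the forecaster concluded that the barrier should be of middling height.

For the geometry, the forecaster argued that the unsubstituted terminus would carry the greater nucleophilic weight. It reasoned that the polarisable bromine atom on the carbon opposite should make that pair the better matched one, so that this contact should be the tighter one at the saddle point. The contact between the two methyl-bearing carbons was expected to be longer, since the forecaster judged these two atoms to be electronically less suited to each other and to repel through their substituents. The forecaster reasoned that two new single bonds bought with one pi bond of the alkyne and the delocalised dipole should release much energy. The saddle point should therefore come early, with both contacts still long against their final values.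

Now the optimised saddle point, in which the reacting atoms form a ring of five atoms. On the methyl-bearing side the calculation finds C8-C5 measuring 2.66 Å at the transition state, against C8-C5 measuring 1.52 Å at the product end of the path. The blind forecast of 2.40 Å for C8-C5 at the transition state is 0.26 Å shorter than the calculated value. On the side of the methylene end and the bromine-bearing carbon the structure has C2-C6 measuring 2.52 Å, and the finished ring shows C2-C6 measuring 1.50 Å at the product end of the path. For this second contact, the blind forecast of 2.25 Å for C2-C6 at the transition state is 0.27 Å shorter than the calculated value.

How far have the bonds come by that point? A convention is needed here: the charges are IAO charges and the bond orders are of Wiberg's kind, in the IAO basis, at B3LYP-D3(BJ)/def2-SVP. By this count C8-C5 stands at 15% of its change in bond order at the transition state, and C2-C6 stands at 18% of its change in bond order. The electron flow between the molecules is also available: partner A has given up 0.18 e of charge at the transition state. As to the place of the saddle point on the path, the blind forecast that the transition state would be early holds: this is an early transition state.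

The energies remain. Throughout, energies are given in electronic energy at ωB97M-V/def2-TZVP//B3LYP-D3(BJ)/def2-SVP in the gas phase, unless something else is named, and a barrier is counted from the complex of the two partners. Ring closure comes with a -88.0 kcal/mol reaction energy in electronic energy between the minima at the two ends of the path at ωB97M-V/def2-TZVP//B3LYP-D3(BJ)/def2-SVP in the gas phase. The climb to the saddle point comes out as a barrier of 6.0 kcal/mol in electronic energy above the complex of the two partners at ωB97M-V/def2-TZVP//B3LYP-D3(BJ)/def2-SVP in the gas phase. The blind forecast of 16.0 kcal/mol for the barrier in electronic energy above the complex of the two partners at ωB97M-V/def2-TZVP//B3LYP-D3(BJ)/def2-SVP in the gas phase lies 10.0 kcal/mol over the calculated value.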